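Note to self, starting with the groups at the reacting atoms in `C[C:7](C)=[S+:2][O-:3].CC[C:5](C(=O)OC)=[CH2:1]>>CC[C@@:5]1(C(=O)OC)[C:7](C)(C)[S:2][O:3][CH2:1]1`: two methyl groups sit on C7, an ethyl group and a methyl ester group sit on C5, and C1 carries two hydrogens.

The step drawn here, read from left to right, is a 1,3-dipolar cycloaddition of a sulfine (a thiocarbonyl oxide) to an alkene.

Start with the sulfine `C[C:7](C)=[S+:2][O-:3]`. Its three-atom chain runs C7, S2, O3. C7 is double-bonded to S2, S2 has the formal positive charge, and O3 has the formal negative charge and is bonded to S2 alone. The two ends of the chain are C7 and O3.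

Now the alkene `CC[C:5](C(=O)OC)=[CH2:1]`. Its double bond is C5-C1. C5 is the substituted end, with the carbonyl carbon of the ester group bonded directly to it, and C1 is the methylene end.

The labels pair the ends. Two bonds form: C7-C5 joins the dimethyl-bearing carbon of the sulfine to the substituted alkene carbon, and O3-C1 joins the sulfine oxygen to the methylene end. C7-S2 drops to a single bond, and C5-C1 drops to a single bond. S2-O3 is drawn single on both sides of the arrow. The transition state is exo, with the ester carbonyl group s-trans to the C5-C1 double bond, and its reacting atoms form a ring of five atoms.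

The product `CC[C@:5]1(C(=O)OC)[CH2:1][O:3][S:2][C:7]1(C)C` is neutral, with a new five-membered ring of C5, C7, S2, O3 and C1. C5 now bears the ethyl group, the ester group, C1 and C7, and it is drawn with a defined configuration. C7 bears its two methyl groups, S2 and C5.

Barriers from the separated molecules, in electronic energy, in the gas phase, on geometries optimised at B3LYP-D3(BJ)/def2-SVP. This step's barrier is 8.3 kcal/mol at B3LYP-D3(BJ)/def2-SVP and 20.3 kcal/mol at ωB97M-V/def2-TZVP: it moves by +12.0 kcal/mol. Over 423 steps of the class, computed alike, that change has a median of +11.7 kcal/mol; its middle eight tenths run from +10.7 kcal/mol to +12.6 kcal/mol: this step lies inside that span. The barrier at B3LYP-D3(BJ)/def2-SVP with the class's median added came within 1.0 kcal/mol of the barrier at ωB97M-V/def2-TZVP in eight of ten or more of these steps: allow for as much on a next step of the class. Tried on this step: 20.0 kcal/mol expected, 20.3 kcal/mol found at ωB97M-V/def2-TZVP: off by 0.3 kcal/mol, inside the allowance.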